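`COc1ccc[c:3]([N+:9]#[C-:5])c1`

Take the two bonds that have to change, C3-C5 and C3-N9, and read them off the reaction as drawn: `COc1ccc[c:3]([N+:9]#[C-:5])c1>>COc1ccc[c:3]([C:5]#[N:9])c1`. As drawn, from left to right, this step is a rearrangement of an isocyanide to a nitrile.

What do you have on the left? You see a benzene ring with two substituents, a methoxy group and an isocyano group, and one ring carbon stands between their two points of attachment. Now look closely at the isocyano group. Ring carbon C3 is bonded to N9, a triple bond joins N9 to C5, and C5 is the end of the chain, with no further partner. The drawing puts a formal positive charge on N9 and a formal negative charge on C5.

And on the right? You have a nitrile, in which C3 carries a cyano group. Here C3 is bonded to C5, a triple bond joins C5 to N9, and N9 is the end of the chain. You will find no formal charges anywhere in this molecule. Count the atoms on each side and you see that the two molecules are isomers.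

Which bond is new on the product side? C3-C5 forms. Which one is gone? C3-N9 breaks. C3 is a ring carbon on both sides of the arrow, and its substituent is attached through N9 on the left and through C5 on the right.

The two levels differ in how the energy is computed, not in the structures: the geometries are those of B3LYP-D3(BJ)/def2-SVP; by reaction energy is meant the difference between the reactant and the product, each at its lowest located minimum; all energies are electronic energies in the gas phase. For this step the calculation gives a reaction energy of -19.2 kcal/mol at B3LYP-D3(BJ)/def2-SVP and of -19.7 kcal/mol at ωB97M-V/def2-TZVP: the reaction energy shifts by -0.5 kcal/mol. Among the 192 steps counted for this class, the median shift is -0.5 kcal/mol and eight of ten fall between -0.6 kcal/mol and -0.3 kcal/mol; among those counted, this step lies inside that span. On a further step of the class, the class's rule gives that step's reaction energy at ωB97M-V/def2-TZVP as the one at B3LYP-D3(BJ)/def2-SVP less 0.5 kcal/mol, allowing 0.2 kcal/mol, that span's farthest reach from its median; that margin is on the change of level alone. On this step -19.2 kcal/mol less 0.5 kcal/mol gives -19.7 kcal/mol, which is the value computed at ωB97M-V/def2-TZVP to the tenth.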